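In `C[C:7]1=[CH:1][CH:9]=[CH:6][C@@H:8]1[SiH3:3]>>C[C:7]1=[CH:8][C@@H:6]([SiH3:3])[CH:9]=[CH:1]1`, Si3-C6 forms. In the same step, Si3-C8 breaks. The step drawn here, read from left to right, is a [1,5]-sigmatropic shift of a silyl group around a cyclopentadiene ring.

What is the reactant? It is a cyclopentadiene ring with two substituents, and its five carbon atoms run C7, C1, C9, C6, C8 around the ring. Two double bonds lie in the ring, C1-C7 and C6-C9, with the single bond C9-C1 between them. C8 is the one ring carbon in neither double bond. It is joined to C7 and to C6, it bears one hydrogen and the silyl group, and it is a stereocentre as drawn. The silicon of that group, Si3, bears three hydrogens on both sides of the arrow.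

What sits at the other reacting atoms? C7 bears the methyl group and has no hydrogen. C1, C9 and C6 bear one hydrogen each. C6 and C7 are the two ring neighbours of C8, so the new partner of the silicon is a neighbour of its old one, and the methyl group stands on the other neighbour.

Which ring bonds change along with the two bonds to silicon? C8-C7 rises to a double bond, and C9-C1 rises to a double bond. C6-C9 drops to a single bond, and C1-C7 drops to a single bond.

What does each reacting atom bear in the product? In `C[C:7]1=[CH:8][C@@H:6]([SiH3:3])[CH:9]=[CH:1]1`, C6 is now the ring carbon in neither double bond, and it bears one hydrogen and the silyl group and is the stereocentre as drawn. C8 bears one hydrogen alone, C1 and C9 bear one hydrogen each, and C7 bears the methyl group.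

Electronic energies in the gas phase, barriers from the reactant at its lowest located minimum; both levels on geometries from B3LYP-D3(BJ)/def2-SVP.

The barrier of this step: 14.9 kcal/mol at B3LYP-D3(BJ)/def2-SVP; 13.5 kcal/mol at ωB97M-V/def2-TZVP; the move, -1.4 kcal/mol.

Of its class 212 steps are computed alike: for them that move has a median of -1.7 kcal/mol, and eight of ten lie between -2.6 kcal/mol and -1.3 kcal/mol: this step lies inside that span.

Add the class's median to a barrier at B3LYP-D3(BJ)/def2-SVP: in eight of ten or more of these steps the sum lay within 0.9 kcal/mol of the barrier at ωB97M-V/def2-TZVP; on a next step of the class allow for as much.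

This step's own sum, 13.2 kcal/mol, misses its barrier at ωB97M-V/def2-TZVP by 0.3 kcal/mol: within the allowance.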